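`C[Si](C)(C)O[C:3]1=[CH:6][C:10](=[O:1])[C:5](=[O:4])[O:7]1>>C[Si](C)(C)O[C:3]([CH:6]=[C:10]=[O:1])=[O:7].[C-:5]#[O+:4]`

`FC(F)[C:3]1=[CH:6][C:10](=[O:1])[C:5](=[O:4])[O:7]1>>FC(F)[C:3]([CH:6]=[C:10]=[O:1])=[O:7].[C-:5]#[O+:4]`

Each of the two reactions drawn here, read from left to right, is a loss of carbon monoxide from a furan-2,3-dione to an alpha-oxoketene.

The one difference between the two structures is the group on C3: a trimethylsiloxy group, bound through its oxygen, in the trimethylsiloxy member, and a difluoromethyl group, bound through its carbon, in the difluoromethyl member. The rest of the drawing is common to both. Each reactant is a five-membered ring of four carbons and one oxygen. C3 is double-bonded to C6, and C6 is joined to the ketone carbon C10, which carries O1. C10 is joined to the carbonyl carbon C5, which carries O4. C5 is bonded to O7, and O7 to C3. In both reactions two bonds break, O7-C5 and C5-C10, and the ring opens into a chain. O7-C3 rises to a double bond, C6-C3 drops to a single bond, C10-C6 rises to a double bond, and C5-O4 rises to a triple bond. The changed group sits on C3, an atom that keeps all three of its neighbours, and C3 is next to O7, which loses its bond to C5. The products are carbon monoxide, made of C5 and O4, and an alpha-oxoketene in which C3 bears the changed group, O7 and the chain C6, C10, O1.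

Both levels use one set of geometries, optimised at B3LYP-D3(BJ)/def2-SVP; every barrier below is an electronic energy in the gas phase; a gap is called only where it is larger than 1.0 kcal/mol; the zero of both barriers is the reactant at its lowest located minimum.

The trimethylsiloxy member comes to a barrier of 20.3 kcal/mol at M06-2X/def2-TZVP, the difluoromethyl member to one of 25.2 kcal/mol; between the two lies a gap of 4.9 kcal/mol, the trimethylsiloxy member being the lower.

At ωB97M-V/def2-TZVP, the trimethylsiloxy member has a barrier of 19.5 kcal/mol and the difluoromethyl member one of 24.6 kcal/mol; the trimethylsiloxy member's is the lower by 5.1 kcal/mol.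

Going from M06-2X/def2-TZVP to ωB97M-V/def2-TZVP, the barrier of the trimethylsiloxy member moves by -0.8 kcal/mol, that of the difluoromethyl member by -0.6 kcal/mol; the difluoromethyl member's barrier less the trimethylsiloxy member's makes a gap of +4.9 kcal/mol before the change and of +5.1 kcal/mol after, a move of 0.2 kcal/mol.

Among 345 counted pairs that 238 reactions of the class form, the median size of a barrier's move is 1.2 kcal/mol, that of a gap's move 0.2 kcal/mol; 0.6 kcal/mol or less is the move of eight gaps in ten; among the 196 pairs with a called gap at M06-2X/def2-TZVP the order is the same at ωB97M-V/def2-TZVP for 186, the other way round for none and too close to call for 10; the count takes in this pair too.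

If a further pair of this class is in question, the gap at ωB97M-V/def2-TZVP is estimated as the gap at M06-2X/def2-TZVP, plus or minus 0.6 kcal/mol in eight cases of ten; against a gap's 0.2 kcal/mol, a barrier's own median move is 1.2 kcal/mol: twice as much or more; the 0.6 kcal/mol comes from the spread of the gaps' moves and says nothing of the error of either level.

This pair's own move of the gap, 0.2 kcal/mol, lies within the 0.6 kcal/mol that covers eight cases of ten; the trimethylsiloxy member has the lower barrier at M06-2X/def2-TZVP and at ωB97M-V/def2-TZVP alike: the order holds.

How often such an estimate holds was counted on some computed cases of the class; for further cases it may hold less often.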